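`C/[N:6]=[N+:8](\C)[N-:1]C(=O)C(F)(F)F.Cl[C:4]#[CH:5]>>C[N:6]1[N:8](C)[N:1](C(=O)C(F)(F)F)[C:4](Cl)=[CH:5]1`

`C/[N:6]=[N+:8](\C)[N-:1]c1ccccc1F.Cl[C:4]#[CH:5]>>C[N:6]1[N:8](C)[N:1](c2ccccc2F)[C:4](Cl)=[CH:5]1`

As drawn, from left to right, either reaction is a 1,3-dipolar cycloaddition of an azimine to an alkyne.

The trifluoroacetyl member and the 2-fluorophenyl member share one alkyne partner, chloroacetylene, with chlorine on C4 and hydrogen on C5, and they share the core of the azimine partner. That core is an open chain of three nitrogens, running N6, N8, N1. N6 carries a methyl group and is drawn double-bonded to N8; N8 carries the second methyl group and the formal positive charge; N1 carries the formal negative charge. The reacting ends of the chain are N6 and N1, and the two carbons of the alkyne bridge them. In both reactions two new bonds form: N6-C5 forms at one end and N1-C4 forms at the other. N6 meets the hydrogen-bearing carbon, and N1 meets the chlorine-bearing carbon. N6-N8 drops to a single bond, and C5-C4 drops from a triple to a double bond. No atom leaves and no bond breaks outright.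

The one group that changes sits on N1, an atom that gains a bond. In the trifluoroacetyl member, N1 is bonded to the carbonyl carbon of a trifluoroacetyl group. In the 2-fluorophenyl member, N1 is bonded to a benzene ring with fluorine on the ring carbon next to the point of attachment. Each product is a five-membered ring of N6, N8, N1, C4 and C5, with a carbon-carbon double bond, methyl groups on N6 and N8, chlorine on C4, hydrogen on C5 and the changed group on N1.

The kind of energy and the medium stay the same throughout: electronic energy, in the gas phase; no structure is optimised anew for either level: the geometries are those of B3LYP-D3(BJ)/def2-SVP; two barriers that lie 1.0 kcal/mol or less apart count as too close to call; either member's barrier starts from the separated molecules.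

At B3LYP/def2-SVP, the trifluoroacetyl member has a barrier of 16.6 kcal/mol and the 2-fluorophenyl member one of 19.3 kcal/mol, a gap of 2.7 kcal/mol with the trifluoroacetyl member as the lower.

The trifluoroacetyl member's barrier stands at 8.3 kcal/mol and the 2-fluorophenyl member's at 10.7 kcal/mol at B3LYP-D3(BJ)/def2-SVP, a gap of 2.4 kcal/mol with the trifluoroacetyl member as the lower.

The change from B3LYP/def2-SVP to B3LYP-D3(BJ)/def2-SVP moves the trifluoroacetyl member's barrier by -8.3 kcal/mol and the 2-fluorophenyl member's by -8.6 kcal/mol; the gap between the two, counted as the 2-fluorophenyl member's barrier less the trifluoroacetyl member's, changes from +2.7 kcal/mol to +2.4 kcal/mol, by 0.3 kcal/mol.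

Across 354 counted pairs of 297 reactions in this class, the median size of a barrier's move is 8.6 kcal/mol, that of a gap's move 0.4 kcal/mol; 0.8 kcal/mol or less is the move of eight gaps in ten; 214 of the pairs have a gap that is called at B3LYP/def2-SVP: at B3LYP-D3(BJ)/def2-SVP the order is kept in 196 of these, turned round in 2 and too close to call in 16; the class's count takes in this pair too.

Turning to a further pair of the class, what the gap is at B3LYP/def2-SVP serves as the estimate at B3LYP-D3(BJ)/def2-SVP, and eight of ten stay within 0.8 kcal/mol of that; the barriers themselves move at least twice as far: 8.6 kcal/mol in the median against 0.4 kcal/mol; how true either level is lies outside these numbers.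

Here the gap moves by 0.3 kcal/mol, which is within the allowance of 0.8 kcal/mol; the pair's order holds: the trifluoroacetyl member has the lower barrier at B3LYP/def2-SVP and at B3LYP-D3(BJ)/def2-SVP.

How often such an estimate holds was counted on some computed cases of the class; for further cases it may hold less often.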